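In `C=C(O)[C:4](N)([C-:8]=[NH2+:5])[C:2](=C)O>>C=C(O)/[C:4](N)=[C:8](/[C:2](=C)O)[NH2:5]`, C8-C2 forms and C4-C2 breaks. The steps of one class all share one pattern of changing bonds between the same elements; in this step a carbon-carbon bond forms, a carbon-carbon bond breaks, a carbon-carbon single bond becomes a double bond and a carbon-nitrogen double bond becomes a single bond; the members are steps that start from one molecule, taken from a public data set and computed anew. For the class it counts which bonds change and which of them share an atom, nothing else in the molecule; no member has more than 10 non-hydrogen atoms.

What is the reactant? It is one neutral molecule that carries two opposite formal charges. Its centre is C4, a saturated carbon with four neighbours: an amino nitrogen, C8, C2 and the enol carbon of a second, unlabelled enol group.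

What sits at C2? C2 is an enol carbon as well. It carries a hydroxyl group and a double bond to a methylene end, and its third bond runs to C4.

What sits at C8 and N5? C8 has two neighbours, C4 and N5, bears no hydrogen and holds the formal negative charge. N5 is double-bonded to C8, carries two hydrogens and holds the formal positive charge.

Which atom changes its partner? C2 passes from C4 to the neighbouring C8. C8-N5 drops to a single bond, and C4-C8 rises to a double bond. At the saddle point C2, C4 and C8 form a ring of three atoms, and N5 lies outside it.

What is new in the product? Its centre is the double bond between C4 and C8. C4 bears the amino group and the unlabelled enol group; C8 bears C2 and N5, now a neutral amino group. The formal charges are gone, and the two enol groups stand trans across the double bond.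

Electronic energies in the gas phase, barriers from the minimum at the reactant end of the path; both levels on geometries from B3LYP-D3(BJ)/def2-SVP. This step's barrier is 34.2 kcal/mol at M06-2X/def2-TZVP and 36.7 kcal/mol at ωB97M-V/def2-TZVP: it moves by +2.5 kcal/mol. Its class, 137 steps computed alike, has a median of +2.1 kcal/mol for that change, with eight of ten from +1.2 kcal/mol to +2.8 kcal/mol: this step lies inside that span. What carries over to a next step computed alike is the barrier at M06-2X/def2-TZVP plus the class's median, with an allowance of 0.9 kcal/mol, as an estimate of the barrier at ωB97M-V/def2-TZVP: the sum lay that near in eight of ten or more of the steps counted. With nothing added this step's barriers at M06-2X/def2-TZVP and at ωB97M-V/def2-TZVP lie 2.5 kcal/mol apart; with the median added the sum reads 36.3 kcal/mol and misses by 0.4 kcal/mol: within the allowance. The 137 steps counted include this step.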